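The exam question: in the step `[cH:6]1[cH:9][cH:8][n:10][n:4][cH:3]1.CC(=O)N(C)[CH:11]=[CH2:2]>>CC(=O)N(C)[C@H:11]1[C@H:3]2[CH:6]=[CH:9][C@H:8]([N:10]=[N:4]2)[CH2:2]1`, which bonds change, and how far does the barrier differ from one level of theory to another?

The reacting ring atoms are C3 and C8. Each carries one hydrogen, C3 stands next to N4 and C8 next to N10, and N4 and N10 are bonded to each other. In the alkene, C2 is a methylene end, while C11 carries one hydrogen and an amide nitrogen; that nitrogen bears a methyl group and an acetyl group. Two bonds form, C8-C2 and C3-C11. C2-C11 drops to a single bond, and the product is drawn with double bonds at N10-N4 and C6-C9. C2 and C11 then bridge C3 and C8 across the old ring.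

The step drawn here, read from left to right, is a Diels-Alder reaction of an azine with an alkene.

The saddle point and the minima on both sides were optimised at B3LYP-D3(BJ)/def2-SVP in the gas phase; the other levels are single points on those geometries. What does each of the other levels do to the barrier, counted against the geometry's own level? How high does the barrier stand at each? And what reaction energy goes with each?

Read every energy as electronic energy at B3LYP-D3(BJ)/def2-SVP in the gas phase unless the sentence names something else, and every barrier as measured from the separated molecules.

In the calculation, going from B3LYP-D3(BJ)/def2-SVP to PBE0-D3(BJ)/def2-SVP//B3LYP-D3(BJ)/def2-SVP, in electronic energy in the gas phase, lowers the barrier, counted from the separated molecules, by 3.8 kcal/mol. Next, going from B3LYP-D3(BJ)/def2-SVP to ωB97M-V/def2-TZVP//B3LYP-D3(BJ)/def2-SVP, in electronic energy in the gas phase, raises the barrier, counted from the separated molecules, by 4.4 kcal/mol. Finally, going from B3LYP-D3(BJ)/def2-SVP to ωB97X-D/6-311+G(d,p)//B3LYP-D3(BJ)/def2-SVP, in electronic energy in the gas phase, raises the barrier, counted from the separated molecules, by 3.5 kcal/mol.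

For the height of the saddle point itself, on the geometries optimised at B3LYP-D3(BJ)/def2-SVP, the saddle point's and those of the minima on both sides, the barrier in electronic energy above the separated molecules in the gas phase comes to 25.3 kcal/mol at B3LYP-D3(BJ)/def2-SVP, 21.5 kcal/mol at PBE0-D3(BJ)/def2-SVP, 29.7 kcal/mol at ωB97M-V/def2-TZVP and 28.8 kcal/mol at ωB97X-D/6-311+G(d,p).

Now the two sides of the reaction. The calculation finds a reaction energy of -2.1 kcal/mol at B3LYP-D3(BJ)/def2-SVP in the gas phase, in electronic energy, between the separate, relaxed molecules of the two sides. The step also has a reaction energy of -11.4 kcal/mol at PBE0-D3(BJ)/def2-SVP//B3LYP-D3(BJ)/def2-SVP in the gas phase, in electronic energy, between the separate, relaxed molecules of the two sides. Beside these stand a reaction energy of -6.3 kcal/mol at ωB97M-V/def2-TZVP//B3LYP-D3(BJ)/def2-SVP in the gas phase, in electronic energy, between the separate, relaxed molecules of the two sides and a reaction energy of -6.1 kcal/mol at ωB97X-D/6-311+G(d,p)//B3LYP-D3(BJ)/def2-SVP in the gas phase, in electronic energy, between the separate, relaxed molecules of the two sides.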